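Count the bonds with me in `FC(F)[CH2:5][OH:3].CC[N:6]=[C:1](C)C>>FC(F)[CH:5]=[O:3].CC[NH:6][CH:1](C)C`: H5-C1 and H3-N6 form, while H5-C5 and O3-H3 break. As drawn, from left to right, this step is an uncatalysed transfer of two hydrogens from an alcohol to an imine. Now look at where each hydrogen goes. H5 leaves C5 of the alcohol `[OH:3][CH2:5]C(F)F` and lands on C1 of the imine `CC[N:6]=[C:1](C)C`; H3 leaves O3 and lands on N6. What happens to the heavy atoms? C5-O3 rises to a double bond, which gives `O=CC(F)F`, and C1-N6 drops to a single bond, which gives `CCNC(C)C`.

Where was the saddle point between these two sides found? It and the minima on both sides were optimised at B3LYP-D3(BJ)/def2-SVP, in gas phase, and every other level you meet today is a single point on those geometries. So two questions stand open. How high is the barrier? And how far does that number differ from one level to the next? What follows is electronic energy at B3LYP-D3(BJ)/def2-SVP in the gas phase, with each barrier counted from the separated molecules, wherever nothing else is named.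

Take the shifts before the barriers. Which level do you try to begin with? The one whose name changes in the basis set alone. With B3LYP-D3(BJ)/def2-SVP as the reference, B3LYP-D3(BJ)/6-31G(d)//B3LYP-D3(BJ)/def2-SVP gives a barrier, counted from the separated molecules, that is 1.6 kcal/mol higher, in electronic energy in the gas phase. What about a new functional along with a new basis set? With B3LYP-D3(BJ)/def2-SVP as the reference, PBE0-D3(BJ)/def2-TZVP//B3LYP-D3(BJ)/def2-SVP gives a barrier, counted from the separated molecules, that is 5.4 kcal/mol higher, in electronic energy in the gas phase. And the remaining name on your list? With B3LYP-D3(BJ)/def2-SVP as the reference, ωB97X-D/def2-TZVP//B3LYP-D3(BJ)/def2-SVP gives a barrier, counted from the separated molecules, that is 9.8 kcal/mol higher, in electronic energy in the gas phase.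

Now for the barriers themselves, in the same order of levels, with the reference in front. With the saddle point and the minima on both sides kept as optimised at B3LYP-D3(BJ)/def2-SVP, the barrier in electronic energy above the separated molecules in the gas phase comes to 13.3 kcal/mol at B3LYP-D3(BJ)/def2-SVP, 14.9 kcal/mol at B3LYP-D3(BJ)/6-31G(d), 18.7 kcal/mol at PBE0-D3(BJ)/def2-TZVP and 23.1 kcal/mol at ωB97X-D/def2-TZVP.

What separates the two sides of the step? Keep the same order of levels here too. The calculation arrives at a reaction energy of 4.3 kcal/mol in electronic energy between the separate, relaxed molecules of the two sides at B3LYP-D3(BJ)/def2-SVP in the gas phase. Next in line stands a reaction energy of 3.8 kcal/mol in electronic energy between the separate, relaxed molecules of the two sides at B3LYP-D3(BJ)/6-31G(d)//B3LYP-D3(BJ)/def2-SVP in the gas phase. After it comes a reaction energy of 5.6 kcal/mol in electronic energy between the separate, relaxed molecules of the two sides at PBE0-D3(BJ)/def2-TZVP//B3LYP-D3(BJ)/def2-SVP in the gas phase. Last comes a reaction energy of 4.2 kcal/mol in electronic energy between the separate, relaxed molecules of the two sides at ωB97X-D/def2-TZVP//B3LYP-D3(BJ)/def2-SVP in the gas phase.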